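What is attached to the atoms that must react? Read the drawing before assuming anything. The small partner is `[CH:5]#[N+:8][NH-:6]`: C5 at one end bears a hydrogen, N6 at the other end bears a hydrogen and the negative formal charge, and N8 between them bears the positive formal charge. Neither end carries any further group. The other partner is `CCC(=O)/[CH:7]=[CH:4]/C`: its double bond joins C7, which bears the propanoyl group, to C4, which bears a methyl group. Each of these two carbons also has one hydrogen.

How can these two meet? Each end of the small partner can go to either carbon of the double bond, and a ring closes only if both ends bond, so two pairings exist. On the path named propanoyl-bearing carbon at carbon, C5 goes to the carbon with the propanoyl group: `[CH:5]#[N+:8][NH-:6].CCC(=O)/[CH:7]=[CH:4]/C>>CCC(=O)[C@H:7]1[CH:5]=[N:8][NH:6][C@@H:4]1C`. Here C5-C7 and N6-C4 form. On the path named propanoyl-bearing carbon at nitrogen, N6 goes to that carbon: `[CH:5]#[N+:8][NH-:6].CCC(=O)/[CH:7]=[CH:4]/C>>CCC(=O)[C@@H:7]1[NH:6][N:8]=[CH:5][C@H:4]1C`. Here C5-C4 and N6-C7 form. Either way two bonds form, C7-C4 drops to a single bond, C5-N8 drops from a triple to a double bond, and the product holds a ring of five atoms. The two products differ in which substituted carbon stands next to N6: C4 in one, C7 in the other.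

What might the structures alone lead one to think about the barriers? The forecaster reasoned that the propanoyl group would polarise the double bond. It reasoned that C4 would then be the electrophilic site and that C5 would be the nucleophilic end of the small partner. The forecaster argued that a C5-C4 bond would match these two sites and that N6 would then bond to C7. The forecaster reasoned that the rival pairing would run against the polarisation. The forecaster expected that the propanoyl-bearing carbon at nitrogen path would have the lower barrier.

Unless the sentence names something else, read every energy as electronic energy at ωB97M-V/def2-TZVP on geometries from B3LYP-D3(BJ)/def2-SVP in the gas phase and every barrier as measured from the separated molecules. The blind forecast that the propanoyl-bearing carbon at nitrogen path would have the lower barrier does not hold: the barrier in electronic energy above the separated molecules at ωB97M-V/def2-TZVP//B3LYP-D3(BJ)/def2-SVP in the gas phase on the propanoyl-bearing carbon at nitrogen path, 5.5 kcal/mol, and that on the propanoyl-bearing carbon at carbon path, 4.6 kcal/mol, are about the same.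

With the barriers named, what do the saddle points look like? On each path the transition state has a ring of five reacting atoms, and the carbonyl group on C7 stands s-cis. Start with the propanoyl-bearing carbon at carbon path and ask for the distances of the new contacts. The optimised structure has C5-C7 at 2.41 Å and N6-C4 at 2.24 Å at the transition state of the propanoyl-bearing carbon at carbon path. A distance needs a second measure beside it. Bond orders are Wiberg bond orders in the IAO basis, at B3LYP-D3(BJ)/def2-SVP. C5-C7 has covered 22% of the way to its product bond order at the transition state of the propanoyl-bearing carbon at carbon path, and N6-C4 has covered 29% of the way to its product bond order.

What of the rival path? Its optimised structure has C5-C4 at 2.21 Å and N6-C7 at 2.57 Å at the transition state of the propanoyl-bearing carbon at nitrogen path. C5-C4 has covered 31% of the way to its product bond order, and N6-C7 has covered 17% of the way to its product bond order. Where do these structures stand along their paths? The transition state is early in both paths.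

Now the two barriers side by side. In the calculation, the barrier in electronic energy above the separated molecules at ωB97M-V/def2-TZVP//B3LYP-D3(BJ)/def2-SVP in the gas phase of the propanoyl-bearing carbon at carbon path and that of the propanoyl-bearing carbon at nitrogen path lie 0.9 kcal/mol apart, which counts as about the same. What verdict can stand on these two numbers? The propanoyl-bearing carbon at carbon path and the propanoyl-bearing carbon at nitrogen path lie too close to name a winner.

Two checks remain for a sceptic. What of the two products at the far end of each path? Computed for both sides, the reaction energy in electronic energy between the separate, relaxed molecules of the two sides at ωB97M-V/def2-TZVP//B3LYP-D3(BJ)/def2-SVP in the gas phase on the propanoyl-bearing carbon at nitrogen path, -65.1 kcal/mol, and that on the propanoyl-bearing carbon at carbon path, -65.5 kcal/mol, are about the same. And what does the level of the geometries say about the barriers? The barrier in electronic energy above the separated molecules at B3LYP-D3(BJ)/def2-SVP in the gas phase on the propanoyl-bearing carbon at nitrogen path, 2.0 kcal/mol, and that on the propanoyl-bearing carbon at carbon path, 1.5 kcal/mol, are about the same.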